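How high is the barrier of the step `CC[C:5](O)=[O:3].C[CH2:4][CH:7](C)[NH2:2]>>[H]/[N:2]=[CH:7]\C.CC[C:5](O)([OH:3])[CH2:4]C`, and how far does the number differ from one level of theory to another?

Two bonds have to be made, C4-C5 and H2-O3, and two have to be broken, C7-C4 and N2-H2. In addition, C7-N2 rises to a double bond and C5-O3 drops to a single bond. The structures say where these atoms sit. In the acid, C5 is the carbonyl carbon, carrying an ethyl group, a hydroxyl group and O3. In the amine, C7 carries a methyl group, a hydrogen, N2 and C4, and C4 is the methylene end of an ethyl group. N2 carries two hydrogens, one of them H2. The ethyl group thus passes from C7 to C5, and H2 passes from N2 to O3, in the same step. One product is the imine, with N2 still carrying one hydrogen. In the other, C5 carries two ethyl groups and two hydroxyl groups. At the saddle point the reacting atoms form a ring of six atoms: C4, C5, O3, H2, N2 and C7.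

That saddle point and the minima on both sides were optimised at B3LYP-D3(BJ)/def2-SVP in the gas phase, and every other level named below is a single point on those geometries. Two questions are open. How far does the barrier differ from one level to another, and how high is it at each? The level is B3LYP-D3(BJ)/def2-SVP in the gas phase and the energies are given in electronic energy, unless something else is named; a barrier is counted from the separated molecules.

The shifts come ahead of the barriers. The level to start with keeps the basis set of the geometry's own level. Going from B3LYP-D3(BJ)/def2-SVP to B3LYP/def2-SVP//B3LYP-D3(BJ)/def2-SVP, in electronic energy in the gas phase, raises the barrier, counted from the separated molecules, by 8.1 kcal/mol. Two levels remain, both with another basis set. Going from B3LYP-D3(BJ)/def2-SVP to M06-2X/def2-TZVP//B3LYP-D3(BJ)/def2-SVP, in electronic energy in the gas phase, raises the barrier, counted from the separated molecules, by 9.8 kcal/mol. Last, going from B3LYP-D3(BJ)/def2-SVP to ωB97M-V/def2-TZVP//B3LYP-D3(BJ)/def2-SVP, in electronic energy in the gas phase, raises the barrier, counted from the separated molecules, by 10.6 kcal/mol.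

Now the barriers themselves, in the order of the shifts, with the geometry's own level at the head. With the saddle point and the minima on both sides kept as optimised at B3LYP-D3(BJ)/def2-SVP, the barrier in electronic energy above the separated molecules in the gas phase comes to 73.4 kcal/mol at B3LYP-D3(BJ)/def2-SVP, 81.5 kcal/mol at B3LYP/def2-SVP, 83.2 kcal/mol at M06-2X/def2-TZVP and 84.0 kcal/mol at ωB97M-V/def2-TZVP.

What separates the two sides of the step once the reacting molecules are apart? The calculation has a reaction energy in electronic energy between the separate, relaxed molecules of the two sides at B3LYP-D3(BJ)/def2-SVP in the gas phase that comes to 23.3 kcal/mol. Next comes a reaction energy in electronic energy between the separate, relaxed molecules of the two sides at B3LYP/def2-SVP//B3LYP-D3(BJ)/def2-SVP in the gas phase that comes to 24.6 kcal/mol. The third entry is a reaction energy in electronic energy between the separate, relaxed molecules of the two sides at M06-2X/def2-TZVP//B3LYP-D3(BJ)/def2-SVP in the gas phase that comes to 20.2 kcal/mol. The set closes with a reaction energy in electronic energy between the separate, relaxed molecules of the two sides at ωB97M-V/def2-TZVP//B3LYP-D3(BJ)/def2-SVP in the gas phase that comes to 21.2 kcal/mol.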